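`C[CH:5]=[O:3].C/[N:1]=[CH:6]/C`

Bonds to track: N1-C5, C6-O3, C5-O3 and C6-N1, all in `C[CH:5]=[O:3].C/[N:1]=[CH:6]/C>>C[N:1]1[CH:5](C)[O:3][CH:6]1C`. This step is classed by the bonds that change in it: a carbon-nitrogen bond forms, a carbon-oxygen bond forms, a carbon-nitrogen double bond becomes a single bond and a carbon-oxygen double bond becomes a single bond; the other members are steps that start from two molecules, taken from a public data set and computed anew, that share this pattern. The class takes in which changing bonds share an atom and leaves out all else in a structure; in size the members go up to 9 non-hydrogen atoms. One partner is acetaldehyde: C5 carries a methyl group and a hydrogen and is double-bonded to O3, and O3 has no other neighbour. The other partner is an imine: N1 is double-bonded to C6, N1 carries a methyl group, C6 carries a methyl group and a hydrogen, and the drawing places the two methyl groups on opposite sides of that double bond. Neither molecule carries a formal charge, and neither holds a ring. Each brings exactly one double bond to the step. The imine nitrogen N1 attaches to the aldehyde carbon C5: N1-C5 forms. The aldehyde oxygen O3 attaches to the imine carbon C6: C6-O3 forms. C5-O3 drops to a single bond, and C6-N1 drops to a single bond. New in the product is a four-membered ring in which O3 and N1 each bridge C5 and C6. C5 and C6 each now bear one oxygen, one nitrogen, a methyl group and a hydrogen; N1 now bears three carbons, and O3 two. In this class two molecules meet at the saddle point; its barriers here are measured from the separated molecules, at B3LYP-D3(BJ)/def2-SVP, gas phase, on that level's own geometries and harmonic frequencies. The energy that vibrations keep at absolute zero, the zero-point energy, differs between starting point and saddle point: that difference is added to the electronic barrier. With zero-point energy the barrier of this step reads 43.1 kcal/mol, in electronic energy 40.7 kcal/mol: they differ by the correction, +2.4 kcal/mol. 46 steps of the class are counted: their median correction is +1.6 kcal/mol, and four of five run from +0.9 kcal/mol to +2.3 kcal/mol; this step's correction lies over that range. On a further step of the class add 1.6 kcal/mol to the electronic barrier and keep a margin of 0.7 kcal/mol: that held in at least four of five counted steps. The rule's answer for this step is 42.3 kcal/mol, the calculated barrier 43.1 kcal/mol; they part by 0.8 kcal/mol: outside the margin.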